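Which bonds between the labelled atoms have to be made, and which have to be broken, to take the two molecules of `C[N-:4][N+:1]#[C:2]c1ccc([N+](=O)[O-])cc1.Cl[C:7]#[CH:9]>>C[n:4]1[n:1][c:2](-c2ccc([N+](=O)[O-])cc2)[c:7](Cl)[cH:9]1` from the left side to the right?

As drawn, from left to right, this step is a 1,3-dipolar cycloaddition of a nitrile imine to an alkyne.

Two bonds form, C2-C7 and N4-C9, and no bond of the left side breaks outright. C2-C7 forms between the carbon that carries the para-nitrophenyl group in the nitrile imine and the carbon that carries chlorine in chloroethyne. N4-C9 forms between the nitrogen that carries the methyl group and the carbon of chloroethyne that carries hydrogen. The two molecules of the left side become the single molecule of the right side, a pyrazole, which is a five-membered ring with two adjacent nitrogen atoms. N4, N1 and C2 of the nitrile imine and C7 and C9 of chloroethyne make up that ring. The triple bond C2-N1 drops to a double bond in a Kekulé drawing of the ring, and the triple bond C7-C9 drops to a double bond in the same drawing. N4 bears a formal negative charge on the left side and N1 a formal positive charge; the right side shows neither charge on these atoms.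

Both reaction energies are taken between the separate, relaxed molecules of the two sides, the reactant side's energy being taken off the product side's; the class is one in which two molecules become one; energies, geometries and harmonic frequencies alike come from B3LYP-D3(BJ)/def2-SVP, gas phase. In electronic energy the reaction energy is -117.6 kcal/mol, with zero-point energy -111.8 kcal/mol: this step's correction comes to +5.8 kcal/mol. Every vibration keeps some energy even at absolute zero, its zero-point energy; where two molecules join, part of their translation and rotation turns into new vibrations, which add to the product side's zero-point energy. Whatever the class, over 22,029 computed steps in which two molecules become one, the largest with 28 non-hydrogen atoms, around a median of +4.5 kcal/mol, four in five of the corrections lie from +3.4 kcal/mol to +5.6 kcal/mol; for a step whose class is not counted, that gives: electronic reaction energy plus 4.5 kcal/mol, margin 1.1 kcal/mol. That count is mostly of cycloadditions, though, and a whole class of any kind can lie outside its margin. In this one class 384 steps are counted: median correction +5.8 kcal/mol, four fifths of them between +5.3 kcal/mol and +7.0 kcal/mol; this step lies inside that range. For a further step of the class: add 5.8 kcal/mol to its electronic reaction energy to obtain the one with zero-point energy; margin 1.2 kcal/mol (how far that range reaches from its median); both margins are on the correction between the two kinds of energy, neither on the level's own error. On this step, by the count of molecules alone, -117.6 kcal/mol plus 4.5 kcal/mol gives -113.1 kcal/mol, 1.3 kcal/mol from the computed -111.8 kcal/mol: outside the count's margin of 1.1 kcal/mol. With the class's median, -117.6 kcal/mol plus 5.8 kcal/mol, the estimate for this step, -111.8 kcal/mol, meets the computed value to the tenth; the nearer estimate is the class's.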